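The one bond to break in `C[C:1]1(C)[CH:8]=[CH:7][CH:3]=[C:9](c2cccc(Cl)c2)[S:4]1>>C[C:1](C)=[CH:8]/[CH:7]=[CH:3]\[C:9](c1cccc(Cl)c1)=[S:4]` is S4-C1, and no bond forms between atoms that start apart. The step drawn here, read from left to right, is a six-electron ring opening of a 2H-thiopyran, in which the bond from sulfur to the saturated ring carbon breaks, to an open-chain thiocarbonyl compound with a cis middle double bond.

The reactant is a six-membered ring of S4, C1, C8, C7, C3 and C9. C1 is the saturated ring carbon: it carries two methyl groups and is bonded to S4 and C8. C8 and C7 each carry one hydrogen and share a ring double bond. C3 carries one hydrogen and shares the second ring double bond with C9. C9 carries a phenyl ring with a chlorine meta to the point of attachment, and it is bonded to S4. Sulfur carries nothing beyond its two ring bonds, S4-C1 and S4-C9.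

With S4-C1 broken, the ring is open. S4-C9 rises to a double bond, and S4 is now a terminal thiocarbonyl sulfur bonded to C9 alone. C1-C8 rises to a double bond, and C1 is now an alkene carbon at the far end of the chain, bearing its two methyl groups. C7-C3 rises to a double bond in the middle of the chain. C8-C7 drops to a single bond, and C3-C9 drops to a single bond.

In this class one molecule passes through the saddle point; level, geometries and harmonic frequencies: B3LYP-D3(BJ)/def2-SVP, gas phase; both barriers count from the reactant at its lowest located minimum. The zero-point energy is the vibrational energy left at absolute zero; the saddle point's share less the starting point's is added to the electronic barrier. This step's barrier goes from 23.7 kcal/mol in electronic energy to 22.3 kcal/mol with zero-point energy: by -1.4 kcal/mol. Over 53 counted steps of the class: a median correction of -1.4 kcal/mol, -1.5 kcal/mol to -1.2 kcal/mol for four in five; this step's correction lies inside that range. With only the electronic barrier of a further step in hand: take off 1.4 kcal/mol, keep 0.2 kcal/mol as margin; at least four of five counted steps lay inside. Checked on this step itself: 22.3 kcal/mol from the rule, 22.3 kcal/mol from the calculation, a distance of 0.0 kcal/mol, inside the margin. This step's electronic barrier is better taken from ωB97M-V/def2-TZVP, which on the same geometries gives 31.6 kcal/mol.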